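`C[C:7](C)=[S+:1][O-:6].c1ccc(C[C:3]#[CH:4])nc1`

Two methyl groups sit on C7, and a methylene group carrying a pyridine ring sits on C3, in `C[C:7](C)=[S+:1][O-:6].c1ccc(C[C:3]#[CH:4])nc1>>C[C:7]1(C)[S:1][O:6][C:3](Cc2ccccn2)=[CH:4]1`. That methylene joins the ring at the carbon next to the ring nitrogen. C4, the other alkyne carbon, carries one hydrogen. The molecule with the two methyl groups is a three-atom chain: C7 is double-bonded to S1, S1 is singly bonded to O6, and the drawing puts a positive charge on S1 and a negative charge on O6. The other molecule is a terminal alkyne, with C3 and C4 joined by a triple bond. In the reaction, C7-C4 forms at the carbon end of the chain and O6-C3 forms at its oxygen end, in the same step, and no drawn bond breaks. C7-S1 drops to a single bond, and C4-C3 goes from a triple to a double bond. The product has a new ring of five atoms, in which C7 bears sulfur and C4 as well as its methyl groups, O6 links S1 to C3, and S1 has lost its drawn charge.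

A card (a summary in numbers, counted over reactions of one class) of this reaction's class rests on 35 reactions that we have computed ourselves; each is, as drawn, a 1,3-dipolar cycloaddition of a sulfine (a thiocarbonyl oxide) to an alkyne; these reactions all pair a thiocarbonyl S-oxide with a terminal alkyne; for each the path counted is the one that bonds the substituted carbon of the alkyne to the oxygen end of the dipole. The setting: electronic energy, ωB97M-V/def2-TZVP//B3LYP-D3(BJ)/def2-SVP, the gas phase; a barrier is measured from the separated molecules. Half of the card's barriers lie under 20.0 kcal/mol, half over it; the middle eight tenths reach from 18.5 kcal/mol to 23.1 kcal/mol. The card's test on itself: each member is left out in turn and given the median of the others; the mean absolute error is 1.4 kcal/mol, and 66% of the estimates lie within two kcal/mol. The estimate for this reaction is 19.9 kcal/mol: the median of the members beside it. This reaction's own calculation finds a barrier of 23.0 kcal/mol. The range of eight in ten of the card's barriers has this one at its upper edge, within 0.1 kcal/mol of that end. At 3.1 kcal/mol too low, the estimate's miss is larger than the card's mean error of 1.4 kcal/mol. At the saddle point, for C7-C4 eight of ten of the card's reactions have 2.11 Å to 2.25 Å, the card estimates 2.15 Å, and the calculation gives 2.13 Å; for O6-C3 eight of ten of the card's reactions have 2.08 Å to 2.35 Å, the card estimates 2.25 Å, and the calculation gives 2.32 Å.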